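What can be read off the drawing before anything is computed? The molecule is `C[Se@:1](=[O:3])[C:4](C)(C)[CH2:2]c1c(F)c(F)c(F)c(F)c1F`. Se1 carries a methyl group and the oxygen O3, and it is bonded to C4. C4 carries two methyl groups and the methylene carbon C2, and C2 carries the pentafluorophenyl ring. Which hydrogens can end up on O3? The drawn products point to two candidates, one on C2 and one on a methyl carbon of C4.

The methylene hydrogen path is `C[Se@:1](=[O:3])[C:4](C)(C)[CH2:2]c1c(F)c(F)c(F)c(F)c1F>>C[Se:1][OH:3].C[C:4](C)=[CH:2]c1c(F)c(F)c(F)c(F)c1F`. Here H2-O3 forms, H2-C2 breaks and C4-Se1 breaks. The methyl hydrogen path is `C[Se@:1](=[O:3])[C@@:4](C)(Cc1c(F)c(F)c(F)c(F)c1F)[CH3:6]>>C[Se:1][OH:3].C[C:4](Cc1c(F)c(F)c(F)c(F)c1F)=[CH2:6]`. Here H6-O3 forms, H6-C6 breaks and C4-Se1 breaks. Both give `C[Se]O`, and the alkenes are `CC(C)=Cc1c(F)c(F)c(F)c(F)c1F` and `C=C(C)Cc1c(F)c(F)c(F)c(F)c1F`.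

What might one foresee from these structures alone? The forecaster pictured both paths as the same cyclic syn elimination. The forecaster reasoned that the fluorinated ring on C2 would stabilise negative charge developing there. It reasoned that H2 would then be easier to remove than a plain methyl hydrogen. The forecaster argued that the new double bond on that path would be conjugated with the ring. The methyl hydrogen path should have no such help. The forecaster expected a penalty from the ring standing in an eclipsed-like arrangement against the groups on C4. The forecaster expected that the electronic advantage would outweigh this penalty. The forecaster expected that the methylene hydrogen path would have the lower barrier, and it guessed the size of the gap too.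

What does a barrier mean here? Unless the sentence names something else, read every energy as electronic energy at ωB97M-V/def2-TZVP on geometries from B3LYP-D3(BJ)/def2-SVP in the gas phase and every barrier as measured from the reactant at its lowest located minimum.

The blind forecast that the methylene hydrogen path would have the lower barrier holds: the barrier in electronic energy above the reactant at its lowest located minimum at ωB97M-V/def2-TZVP//B3LYP-D3(BJ)/def2-SVP in the gas phase on the methyl hydrogen path, 25.6 kcal/mol, is higher than that on the methylene hydrogen path, 24.1 kcal/mol.

On the size of the gap, the blind forecast of 2.5 kcal/mol for the gap by which the methylene hydrogen path would lie below the other, both barriers taken in electronic energy above the reactant at its lowest located minimum at ωB97M-V/def2-TZVP//B3LYP-D3(BJ)/def2-SVP in the gas phase, came out 1.0 kcal/mol too large, which counts as a hit.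

In the calculation, the barrier in electronic energy above the reactant at its lowest located minimum at ωB97M-V/def2-TZVP//B3LYP-D3(BJ)/def2-SVP in the gas phase of the methylene hydrogen path lies 1.5 kcal/mol below that of the methyl hydrogen path; the methylene hydrogen path is favoured over the methyl hydrogen path, of the paths computed.

What do the barriers come to at the level of the geometries? The barrier in electronic energy above the reactant at its lowest located minimum at B3LYP-D3(BJ)/def2-SVP in the gas phase on the methylene hydrogen path, 16.4 kcal/mol, is lower than that on the methyl hydrogen path, 18.4 kcal/mol.

And what of the two product sides? The reaction energy in electronic energy between the separate, relaxed molecules of the two sides at ωB97M-V/def2-TZVP//B3LYP-D3(BJ)/def2-SVP in the gas phase on the methyl hydrogen path, 2.0 kcal/mol, is higher than that on the methylene hydrogen path, 0.2 kcal/mol.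

What happens at the saddle points themselves? Two terms need fixing before that can be asked: charges are IAO charges and bond orders are Wiberg bond orders in the IAO basis, at B3LYP-D3(BJ)/def2-SVP. The transition state is central in both paths.

How do the changing bonds stand against each other there? At the transition state of the methylene hydrogen path, H2-C2 and H2-O3 are about equally far along. At the transition state of the methyl hydrogen path, H6-C6 and H6-O3 are about equally far along, and C4-Se1 and H6-C6 are about equally far along at the transition state of the methyl hydrogen path. The two paths are about the same in the mean share of their change in bond order that the three forming and breaking bonds have made, the charge on C4, the charge on O3 and the synchronicity, all at the transition state.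

Where, then, do the two transition states differ? The hydrogen in transit carries 0.23 e on H2 at the transition state of the methylene hydrogen path and 0.23 e on H6 at the transition state of the methyl hydrogen path. The carbon giving up that hydrogen carries -0.30 e on C2 at the transition state of the methylene hydrogen path and -0.44 e on C6 at the transition state of the methyl hydrogen path. At the selenium atom, the charge on Se1 at the transition state of the methyl hydrogen path, 0.67 e, is more negative than that at the transition state of the methylene hydrogen path, 0.72 e.

Does the charge on Se1 at the transition state go along with the barrier in this pair?

In this pair the lower barrier in electronic energy above the reactant at its lowest located minimum at ωB97M-V/def2-TZVP//B3LYP-D3(BJ)/def2-SVP in the gas phase goes with the more positive charge on Se1 at the transition state.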